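Before trusting any claim about this step, look at what is drawn: `c1ccc([C:2]#[N+:4][S-:9])cc1.CNC(=O)[CH:1]=[CH2:8]>>CNC(=O)[C@H:1]1[C:2](c2ccccc2)=[N:4][S:9][CH2:8]1`. C2 carries a phenyl ring and is joined to N4, and N4 is joined to the terminal S9. On the other side, C1 carries the methylamide group and C8 is a methylene end with no substituent. Partner A is `[S-:9][N+:4]#[C:2]c1ccccc1`, which bears C2, N4 and S9, and partner B is `[CH2:8]=[CH:1]C(=O)NC`, which bears C1 and C8.

The step drawn here, read from left to right, is a 1,3-dipolar cycloaddition of a nitrile sulfide to an alkene.

Two bonds form, C2-C1 and S9-C8. C1-C8 drops to a single bond, and the triple bond C2-N4 of the drawing is a double bond in the product. The product ring has five members: three carbons, one nitrogen and one sulfur.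

The drawing leaves several things open. How far have the new bonds come at the transition state, and has one come further than the other? Which partner gives up electrons? What does it cost to bend each partner into shape, how high is the barrier, and where does the step end?

Begin with geometry. The saddle point has a single imaginary frequency of 342i cm-1 and lengths of 2.28 Å for C2-C1 and 2.63 Å for S9-C8 at the transition state. For comparison, the product has a C2-C1 distance of 1.54 Å at the product end of the path and an S9-C8 distance of 1.85 Å.

Distances alone say little about bonding, so bond orders are needed. Here, the bond orders are of Wiberg's kind, in the IAO basis and the charges are IAO charges, at B3LYP-D3(BJ)/def2-SVP. The bond order of C2-C1 at the transition state, 0.27, and that of S9-C8, 0.30, are about the same. The two old multiple bonds stand at a bond order of 2.13 for C2-N4 at the transition state and a bond order of 1.60 for C1-C8. In the calculation, the two forming bonds have made 29% of their change in bond order on average, and S9-C8 and C2-C1 are about equally far along at the transition state. The transition state is early, and the path has a single stage.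

Which way does charge travel? At the transition state, partner A has given up 0.05 e of charge at the transition state, and partner B has taken up 0.05 e of charge at the transition state. What happens on the terminal atom? S9 carries -0.12 e on S9 at the reactant end of the path and 0.04 e on S9 at the transition state.

Only now do energies come in. Take the setting, unless another is named: electronic energy, ωB97M-V/def2-TZVP//B3LYP-D3(BJ)/def2-SVP, the gas phase, with a barrier measured from the separated molecules. What does the bending cost? The electronic distortion energy of partner B at B3LYP-D3(BJ)/def2-SVP in the gas phase, 6.6 kcal/mol, is smaller than that of partner A, 15.8 kcal/mol. Against that cost stands an electronic interaction energy of -23.6 kcal/mol between the two distorted partners at the transition state at B3LYP-D3(BJ)/def2-SVP in the gas phase.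

How high is the barrier, and does it depend on the functional? With the geometries fixed, the calculation answers this: keeping the structures of the saddle point and of the minima on both sides as B3LYP-D3(BJ)/def2-SVP gave them, the barrier in electronic energy above the separated molecules in the gas phase is 2.2 kcal/mol at B3LYP-D3(BJ)/def2-TZVP, 5.2 kcal/mol at ωB97X-D/6-311+G(d,p) and 3.6 kcal/mol at ωB97M-V/def2-TZVP.

And where does the step end? It closes with a reaction energy that comes to -52.8 kcal/mol in electronic energy between the separate, relaxed molecules of the two sides at ωB97M-V/def2-TZVP//B3LYP-D3(BJ)/def2-SVP in the gas phase.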